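The bonds to be made in `CO[c:5]1[cH:1][cH:8]oc(=O)[cH:3]1.C[C:9]#[C:4]C=O>>CO[C:5]1=[CH:1][C@H:8]2OC(=O)[C@@H:3]1[C:9](C)=[C:4]2C=O` are C3-C9 and C8-C4. As drawn, from left to right, this step is a Diels-Alder reaction of a 2-pyrone with an alkyne. The pyrone `CO[c:5]1[cH:1][cH:8]oc(=O)[cH:3]1` is a six-membered ring of five carbons and one oxygen. Going round it from the ring oxygen, C8 bears a hydrogen, C1 bears a hydrogen, C5 bears the methoxy group, C3 bears a hydrogen, and the lactone carbonyl carbon closes the ring back to the oxygen. Written with localised bonds, the ring has double bonds at C3-C5 and C1-C8 and a single bond at C5-C1. The alkyne `C[C:9]#[C:4]C=O` carries a methyl group on C9 and an aldehyde group on C4, and these two carbons are joined by the triple bond C9-C4. The pairing of the new bonds is fixed by the labels: C3, next to the carbonyl carbon, meets the methyl-bearing C9, and C8, next to the ring oxygen, meets the aldehyde-bearing C4. No bond is broken outright; the other changes are changes of bond order. C3-C5 drops to a single bond, C1-C8 drops to a single bond, C5-C1 rises to a double bond, and C9-C4 drops to a double bond. The product `CO[C:5]1=[CH:1][C@H:8]2OC(=O)[C@@H:3]1[C:9](C)=[C:4]2C=O` holds a new six-membered carbocycle of C3, C5, C1, C8, C4 and C9, bridged between C3 and C8 by the lactone unit. C3 and C8 are now stereocentres, each bearing a hydrogen, and the methoxy group on C5 stands on the new double bond. Barriers from the separated molecules, in electronic energy, in the gas phase, on geometries optimised at B3LYP-D3(BJ)/def2-SVP. This step's barrier is 19.2 kcal/mol at B3LYP-D3(BJ)/def2-SVP and 23.9 kcal/mol at ωB97M-V/def2-TZVP: it moves by +4.7 kcal/mol. Eight of ten of the 163 steps of its class computed alike show a move between +4.0 kcal/mol and +7.1 kcal/mol, with a median of +4.7 kcal/mol: this step lies inside that span. Add the class's median to a barrier at B3LYP-D3(BJ)/def2-SVP: in eight of ten or more of these steps the sum lay within 2.4 kcal/mol of the barrier at ωB97M-V/def2-TZVP; on a next step of the class allow for as much. For this step the sum is 23.9 kcal/mol and the barrier at ωB97M-V/def2-TZVP 23.9 kcal/mol: 0.0 kcal/mol apart, within the allowance; taken as it is, the barrier at B3LYP-D3(BJ)/def2-SVP misses that at ωB97M-V/def2-TZVP by 4.7 kcal/mol; this step is one of the 163 steps counted.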